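The question: for the step `CS(=O)(=O)[N:4]=[N+:9]=[N-:8].C=[C:7]=[CH2:2]>>C=[C:7]1[N:4](S(C)(=O)=O)[N:9]=[N:8][CH2:2]1`, how high is the barrier, how long are the two forming bonds at the transition state, and where along the path does that transition state lie?

At first sight of the structures, the forecaster reasoned that the sulfonyl group would pull electron density out of the azide and make it the more electrophilic dipole. The step drawn here, read from left to right, is a 1,3-dipolar cycloaddition of an azide to an alkene. Partner A is `CS(=O)(=O)[N:4]=[N+:9]=[N-:8]`, which bears N4, N8 and N9, and partner B is `C=[C:7]=[CH2:2]`, which bears C2 and C7. N4 is the azide nitrogen that bears the sulfonyl group, N8 is the far terminus, and N9 stands between them. C7 is the central carbon of the allene and C2 is one of its terminal carbons. Two bonds form, N4-C7 and N8-C2. N4-N9 and C7-C2 each drop to a single bond. The product is a five-membered ring with a methylene end left outside the ring as a double bond.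

The forecaster argued that the central carbon C7 would be the electrophilic site of the allene and that the terminal carbon C2 would be the nucleophilic one. It reasoned, mistakenly, that N8 should bear the larger coefficient of the filled dipole orbital; in an azide that coefficient lies on the substituted nitrogen, here N4. The forecaster concluded that the contact between C2 and N8 should be the stronger one and that N4-C7 should stay noticeably longer than N8-C2. Bonding to C7 would also require the allene to bend, the forecaster argued. The forecaster pictured partly formed bonds at the saddle point and concluded that it would be central. On the energy, the forecaster reasoned that the sulfonyl group and the reactive allene double bond should both help, and it expected the barrier to stay in reach from a weakly bound complex of the two molecules.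

Now the calculation. In it, the path has a single stage. The optimised saddle point has N4-C7 measuring 2.21 Å at the transition state. The forecast of 2.35 Å for N4-C7 turned out 0.14 Å too long, which counts as a hit. On the other side of the ring stands N8-C2 measuring 2.14 Å. The forecast of 2.15 Å for N8-C2 turned out 0.01 Å too long, which counts as a hit. For comparison, the finished ring has N4-C7 measuring 1.42 Å at the product end of the path and N8-C2 measuring 1.47 Å.

How far have the bonds come by that point? Bond orders are Wiberg bond orders in the IAO basis and charges are IAO charges, at B3LYP-D3(BJ)/def2-SVP. The two new contacts carry an N4-C7 bond order of 0.26 at the transition state and an N8-C2 bond order of 0.36. Beside them stand an N4-N9 bond order of 1.37, a C7-C2 bond order of 1.58 and an N9-N8 bond order of 2.13. N4-C7 stands at 25% of its change in bond order, and N8-C2 stands at 36% of its change in bond order. On average the two forming bonds stand at 30% of their change in bond order. The blind forecast that the transition state would be central does not hold: the saddle point is early.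

The next question is what passes between the two molecules. Between the frontier orbitals, the gap from the HOMO of partner A to the LUMO of partner B at B3LYP-D3(BJ)/def2-SVP, 8.5 eV, is larger than the gap from the HOMO of partner B to the LUMO of partner A at B3LYP-D3(BJ)/def2-SVP, 5.3 eV. At the saddle point, partner A has taken up 0.12 e of charge at the transition state, and partner B has given up 0.12 e of charge at the transition state.

That leaves the energy. Energies are given in electronic energy at ωB97M-V/def2-TZVP//B3LYP-D3(BJ)/def2-SVP in the gas phase and a barrier is counted from the complex of the two partners, unless something else is named. A first figure for the climb is a 20.5 kcal/mol barrier at B3LYP-D3(BJ)/def2-SVP in the gas phase, in electronic energy, above the complex of the two partners. The climb can also be split into the cost of distorting each molecule and the interaction between the distorted pair. The 24.1 kcal/mol of electronic energy to distort partner A, the 8.2 kcal/mol of electronic energy to distort partner B and the electronic interaction energy of -18.0 kcal/mol between them add up to the barrier of 14.3 kcal/mol in electronic energy above the separated molecules at B3LYP-D3(BJ)/def2-SVP in the gas phase. The depth of the complex is no sharp number here: in a double-zeta basis close partners borrow each other's basis functions, and that lowers both the complex and the transition state by a few kcal/mol against the separated molecules. The step as a whole comes to a -36.5 kcal/mol reaction energy at ωB97M-V/def2-TZVP//B3LYP-D3(BJ)/def2-SVP in the gas phase, in electronic energy, between the minima at the two ends of the path. For the height of the saddle point, the closing figure is a 24.5 kcal/mol barrier at ωB97M-V/def2-TZVP//B3LYP-D3(BJ)/def2-SVP in the gas phase, in electronic energy, above the complex of the two partners. The blind forecast of 18.0 kcal/mol for the barrier in electronic energy above the complex of the two partners at ωB97M-V/def2-TZVP//B3LYP-D3(BJ)/def2-SVP in the gas phase turned out 6.5 kcal/mol too low.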